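Question: along the computed path, how does the bicyclic reactant come apart into an alkene and benzene, and where do its changing bonds stand at the transition state?

The answer starts at the reactant end of the path, with `Clc1cccc([C@H:7]2[CH2:9][C@H:8]3[CH:1]=[CH:10][C@@H:2]2[CH:11]=[CH:5]3)c1`, whose bonds all stand as drawn. Its framework has eight ring carbons, and its two bridgehead atoms are C8 and C2. Three bridges join them. One is C1 and C10, linked by a double bond, with C1 on C8 and C10 on C2. Another is C5 and C11, also linked by a double bond, with C5 on C8 and C11 on C2. The third is C9 and C7, linked by a single bond. C9 is a methylene carbon bonded to C8, and C7 is bonded to C2 and carries one hydrogen and the chlorophenyl ring.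

The step as drawn is `Clc1cccc([C@H:7]2[CH2:9][C@H:8]3[CH:1]=[CH:10][C@@H:2]2[CH:11]=[CH:5]3)c1>>Clc1cccc([CH:7]=[CH2:9])c1.[cH:8]1[cH:1][cH:10][cH:2][cH:11][cH:5]1`. As drawn, from left to right, this step is a retro-Diels-Alder loss of an alkene from a bicyclooctadiene to an arene.

Setting the two sides against each other, two bonds must break: C8-C9 and C2-C7. C7-C9 rises to a double bond, and this gives the vinyl group of the chlorostyrene. The six atoms C8, C1, C10, C2, C11 and C5 remain bonded in a ring, and that ring is the benzene on the right. In it, C8-C1, C8-C5, C10-C2 and C2-C11 gain double-bond character, while C1-C10 and C11-C5, the two double bonds of the reactant, become ring bonds of benzene.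

Several questions are open. Where on the path does the transition state lie? Do C8-C9 and C2-C7 change together or one after the other? How high is the barrier, and what is the reaction energy?

Throughout, energies are given in electronic energy at B3LYP-D3(BJ)/def2-SVP in the gas phase, unless something else is named, and a barrier is counted from the minimum at the reactant end of the path, and bond orders are Wiberg bond orders in the IAO basis and charges are IAO charges.

Along the path, the pair of breaking bonds is the thing to look at. 4% into the stretch of the path in which the bonds change, the electronic energy at B3LYP-D3(BJ)/def2-SVP in the gas phase stands at 6.9 kcal/mol above the minimum at the reactant end of the path; C8-C9 is 1.61 Å long (bond order 0.92), C2-C7 is 1.81 Å long (0.81).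

Next comes the top of the climb. The transition state comes at 45% of the stretch of the path in which the bonds change. The height of that saddle point comes out as a 23.4 kcal/mol barrier in electronic energy above the minimum at the reactant end of the path at B3LYP-D3(BJ)/def2-SVP in the gas phase, next to a 31.6 kcal/mol barrier in electronic energy above the minimum at the reactant end of the path at ωB97M-V/def2-TZVP//B3LYP-D3(BJ)/def2-SVP in the gas phase. How far have the bond changes come there? Judged by how far the bond changes have come, the transition state is central.

And the two breaking bonds, do they change in one stage or in several? The path has a single stage. Where each of them stands is the next thing to look at. C2-C7 reaches half of its change at 38% of the stretch of the path in which the bonds change, and C8-C9 reaches half of its change at 51% of that stretch. At the saddle point itself, C2-C7 is further along than C8-C9 at the transition state.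

Past the saddle point, the same pair of breaking bonds is the thing to look at once more. 99% into the stretch of the path in which the bonds change, the electronic energy at B3LYP-D3(BJ)/def2-SVP in the gas phase stands at 0.1 kcal/mol above the minimum at the reactant end of the path; C8-C9 is 2.55 Å long (bond order 0.06), C2-C7 is 2.72 Å long (0.04).

At 99% of that stretch the path is not yet at its end: the energy there lies 15.9 kcal/mol above the minimum at the product end of the path. The step has a reaction energy in electronic energy between the minima at the two ends of the path at B3LYP-D3(BJ)/def2-SVP in the gas phase that comes to -15.8 kcal/mol. This step's reaction energy is better taken from ωB97M-V/def2-TZVP, which on the same geometries gives -8.4 kcal/mol.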